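`[H]/[N:7]=[NH+:9]\[CH-:5]O.[H][H]`

Bonds to make: C5-Ha forms and N7-Hb forms. Bond to give up: Ha-Hb breaks. That, with the N9-N7 double bond dropping to a single bond, is the whole job as drawn.

I look at the two partners. One is `[H]/[N:7]=[NH+:9]\[CH-:5]O`, with the formal negative charge on C5, the formal positive charge on N9, and N7 at the other end of the three-atom chain. A hydroxyl group sits on C5. The other partner is `[H][H]`, just two hydrogen atoms. The product is `O[CH2:5][NH:9][NH2:7]`.

I place the dihydrogen across the ends of the chain. Ha goes to C5. Hb goes to N7. I count the reacting atoms at the saddle point: C5, N9, N7, Hb, Ha. They form a ring of five atoms. The double bond drawn for N9-N7 drops to a single bond in the product.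

The saddle point and the minima on both sides were optimised at B3LYP-D3(BJ)/def2-SVP. The two remaining levels are single points on those geometries. Now I need energies, and I fix the convention: unless something else is named, an energy here is an electronic energy at B3LYP-D3(BJ)/def2-SVP in the gas phase, and a barrier is counted from the separated molecules.

How much does the barrier move when the level changes? Which way does each shift go? I take the shifts one level at a time. The calculation gives that going from B3LYP-D3(BJ)/def2-SVP to M06-2X/def2-TZVP//B3LYP-D3(BJ)/def2-SVP, in electronic energy in the gas phase, raises the barrier, counted from the separated molecules, by 5.1 kcal/mol. For the next level, the calculation gives that going from B3LYP-D3(BJ)/def2-SVP to ωB97M-V/def2-TZVP//B3LYP-D3(BJ)/def2-SVP, in electronic energy in the gas phase, raises the barrier, counted from the separated molecules, by 2.5 kcal/mol.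

How high is the barrier itself at each level? I keep the same order of levels. The calculation gives that, on the geometries optimised at B3LYP-D3(BJ)/def2-SVP, the saddle point's and those of the minima on both sides, the barrier in electronic energy above the separated molecules in the gas phase comes to 15.3 kcal/mol at B3LYP-D3(BJ)/def2-SVP, 20.4 kcal/mol at M06-2X/def2-TZVP and 17.7 kcal/mol at ωB97M-V/def2-TZVP.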